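`C/[N:6]=[N+:8](\[O-:5])[C@@H:1](C)N`

Let us start at the whiteboard with the bonds. C1-O5 forms and C1-N8 breaks, and that is the whole of what the drawing asks for: the carbon C1, which carries a methyl group and an amino group, leaves the nitrogen N8 and ends up on the oxygen O5 next door. We write the reactant as `C/[N:6]=[N+:8](\[O-:5])[C@@H:1](C)N` and the product as `C/[N:6]=[N:8]\[O:5][CH:1](C)N`. In the reactant N8 bears the formal positive charge and O5 the formal negative one; in the product both atoms are neutral as drawn, and O5 sits between N8 and C1. N6, with its methyl group, is double-bonded to N8 on both sides of the arrow.

At the saddle point C1, O5 and N8 form a three-membered ring of reacting atoms, while N6 stays outside that ring.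

Now we want an energy, and here we have to be careful about what we mean. The saddle point and the minima on both sides of it are optimised once, at B3LYP-D3(BJ)/def2-SVP, and every other level is a single point on those structures. For the convention, what follows is electronic energy at B3LYP-D3(BJ)/def2-SVP in the gas phase wherever nothing else is named, with each barrier counted from the minimum at the reactant end of the path.

What does the choice of level do to the height of this saddle point? We go from the geometry's own level to each of the others in turn. We begin by leaving the dispersion term out: in electronic energy in the gas phase, the change from B3LYP-D3(BJ)/def2-SVP to B3LYP/def2-SVP//B3LYP-D3(BJ)/def2-SVP moves the barrier, counted from the minimum at the reactant end of the path, by 0.5 kcal/mol, which counts as about the same. Next we go on to the second level: in electronic energy in the gas phase, the change from B3LYP-D3(BJ)/def2-SVP to M06-2X/def2-TZVP//B3LYP-D3(BJ)/def2-SVP moves the barrier, counted from the minimum at the reactant end of the path, by 0.4 kcal/mol, which counts as about the same. For the third, in electronic energy in the gas phase, the change from B3LYP-D3(BJ)/def2-SVP to ωB97M-V/def2-TZVP//B3LYP-D3(BJ)/def2-SVP lowers the barrier, counted from the minimum at the reactant end of the path, by 2.3 kcal/mol.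

How high, then, is the climb for C1 itself in each case? Written out in that same order of levels, the barrier in electronic energy above the minimum at the reactant end of the path in the gas phase, always with the saddle point and the minima on both sides as optimised at B3LYP-D3(BJ)/def2-SVP, comes to 50.4 kcal/mol at B3LYP-D3(BJ)/def2-SVP, 49.9 kcal/mol at B3LYP/def2-SVP, 50.1 kcal/mol at M06-2X/def2-TZVP and 48.1 kcal/mol at ωB97M-V/def2-TZVP.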